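What is the barrier of the step `[CH:5]#[N+:1][S-:6].C[C:8](C)=[CH:4]c1ccccc1Cl>>C[C:8]1(C)[S:6][N:1]=[CH:5][C@@H:4]1c1ccccc1Cl`, and what does each level of theory give for it?

In `[CH:5]#[N+:1][S-:6]`, C5 carries one hydrogen and a triple bond to N1, and N1 carries S6; the formal plus charge stands on N1 and the formal minus charge on S6. In `C[C:8](C)=[CH:4]c1ccccc1Cl`, C8 bears two methyl groups and a double bond to C4, while C4 bears one hydrogen and a phenyl ring with a chlorine in the ortho position. The bonds C5-C4 and S6-C8 form, C4-C8 drops to a single bond, and C5-N1 drops to a double bond. The product `CC1(C)SN=C[C@@H]1c1ccccc1Cl` is a five-membered ring.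

As drawn, from left to right, this step is a 1,3-dipolar cycloaddition of a nitrile sulfide to an alkene.

From the structures the forecaster reasoned that this dipole should be reactive and weakly bound. That reactivity should ease the climb. The forecaster expected the two methyl groups on C8 to raise the barrier, and it thought that C4 would lose some conjugation with the ring on pyramidalizing. For the reaction energy the forecaster reasoned that two new single bonds would replace two pi bonds. The dipole would bring a high energy of its own to the balance. The forecaster expected part of that gain to be spent at the quaternary C8 and in eclipsing within the new ring.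

Barriers are counted from the separated molecules; unless something else is named they are given in electronic energy, in the gas phase, at ωB97M-V/def2-TZVP//B3LYP-D3(BJ)/def2-SVP. The saddle point carries a 9.8 kcal/mol barrier in electronic energy above the separated molecules at ωB97M-V/def2-TZVP//B3LYP-D3(BJ)/def2-SVP in the gas phase. The blind forecast of 19.0 kcal/mol for the barrier in electronic energy above the separated molecules at ωB97M-V/def2-TZVP//B3LYP-D3(BJ)/def2-SVP in the gas phase came out 9.2 kcal/mol too high.

The answer depends on the level. Keeping the structures of the saddle point and of the minima on both sides as B3LYP-D3(BJ)/def2-SVP gave them, the barrier in electronic energy above the separated molecules in the gas phase is 4.6 kcal/mol at B3LYP-D3(BJ)/def2-SVP, 4.9 kcal/mol at B3LYP-D3(BJ)/6-31G(d), 8.8 kcal/mol at ωB97X-D/def2-SVP and 9.8 kcal/mol at ωB97M-V/def2-TZVP. Going from B3LYP-D3(BJ)/def2-SVP to B3LYP-D3(BJ)/6-31G(d)//B3LYP-D3(BJ)/def2-SVP, in electronic energy in the gas phase, moves the barrier, counted from the separated molecules, by 0.2 kcal/mol, which counts as about the same. Next, going from B3LYP-D3(BJ)/def2-SVP to ωB97X-D/def2-SVP//B3LYP-D3(BJ)/def2-SVP, in electronic energy in the gas phase, raises the barrier, counted from the separated molecules, by 4.2 kcal/mol.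

Where does the step lead? The path closes with a -37.7 kcal/mol reaction energy in electronic energy between the minima at the two ends of the path at B3LYP-D3(BJ)/def2-SVP in the gas phase. The same path carries a -45.9 kcal/mol reaction energy in electronic energy between the minima at the two ends of the path at ωB97M-V/def2-TZVP//B3LYP-D3(BJ)/def2-SVP in the gas phase. The calculation also reports a -52.2 kcal/mol reaction energy in electronic energy between the separate, relaxed molecules of the two sides at ωB97M-V/def2-TZVP//B3LYP-D3(BJ)/def2-SVP in the gas phase. The blind forecast of -42.0 kcal/mol for the reaction energy in electronic energy between the separate, relaxed molecules of the two sides at ωB97M-V/def2-TZVP//B3LYP-D3(BJ)/def2-SVP in the gas phase came out 10.2 kcal/mol too high.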